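In `COC(OC)[CH2:1][CH2:5][O:4][CH:2]=[O:7]>>COC(OC)[CH:1]=[CH2:5].[O:4]=[CH:2][OH:7]` the bond to be made is H1-O7, and the bonds to be broken are H1-C1 and C5-O4. The step drawn here, read from left to right, is an ester pyrolysis (syn elimination of an acid from a carboxylic or carbonic ester). The reactant `COC([CH2:1][CH2:5][O:4][CH:2]=[O:7])OC` is a formate ester built on a three-carbon chain. One end of the chain carries the ester oxygen O4. The other end is a dimethyl acetal carbon, which bears two methoxy groups and one hydrogen. C5 is the methylene carbon bonded to O4, and its only other substituents are two hydrogens and C1. C1 is the neighbouring methylene carbon. It bears H1, a second hydrogen and the acetal carbon, so the acetal carbon stands directly on a reacting atom and its two methoxy groups stand one atom beyond C1. On the other side of O4 lies the formyl carbon C2, which bears one hydrogen, O4 and the carbonyl oxygen O7. C2 carries no carbon substituent, and O7 is bonded to C2 alone in the reactant.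

H1 passes from C1 to O7, and C5 gives up O4. Three further bonds change their order as the structures are drawn. C1-C5 rises to a double bond. O4-C2 rises to a double bond. C2-O7 drops to a single bond. The roles of the two oxygens are thereby exchanged: O4, the ester oxygen of the reactant, is the carbonyl oxygen of the product `[O:4]=[CH:2][OH:7]`, which is formic acid, and O7, the carbonyl oxygen of the reactant, is its hydroxyl oxygen and bears H1. One molecule thus gives two. The other product, `[CH2:5]=[CH:1]C(OC)OC`, is an alkene with a terminal methylene carbon C5. Its C1 bears one hydrogen and the acetal carbon, which keeps both methoxy groups and its own hydrogen. At the saddle point the reacting atoms form a ring of six atoms, which runs through H1, C1, C5, O4, C2 and O7 and back to H1.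

Counted from the minimum at the reactant end of the path, the energies are electronic, at B3LYP-D3(BJ)/def2-SVP in the gas phase; how far a bond has come is measured by the share made of its change in Wiberg bond order from end to end of the path. The barrier comes to 44.6 kcal/mol, the reaction energy to +11.0 kcal/mol. The saddle point in numbers: H1-O7 1.28 Å (bond order 0.38), H1-C1 1.33 Å (bond order 0.44) and C5-O4 1.98 Å (bond order 0.38). On the mean the three forming and breaking bonds have come 54% of their way at the saddle point; the 208 steps of its class computed alike show a median of 53%, eight of ten between 50% and 55%: this step lies at the upper edge of that span, within a point of its end. Of these steps the half with a reaction energy of +8.8 kcal/mol or under has its saddle points at a median of 52%, the other half at 53%: within a point of each other: in this class the two halves do not part; this step is of the more uphill half. Its class beside two others computed alike, in the order of their median reaction energies; each gives that median and the median of how far the bonds have come at the saddle points: an allylboration of an aldehyde, 88 steps: -35.9 kcal/mol, 38%; a [2+2] cycloaddition of two ketenes to a cyclobutane-1,3-dione, 68 steps: -27.8 kcal/mol, 39%; this step's class, 208 steps: +8.8 kcal/mol, 53%. On a next step of this step's class allow for 3 points to either side of the class's median: eight of ten or more of its steps lie within that.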